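The isobutyl member: `CC(C)C[c:1]1[n:4][n:6][cH:11][n:9][n:5]1.CO[C:2]#[CH:7]>>CO[C:2]1=[CH:7][C@@:1]2(CC(C)C)[N:4]=[N:6][C@@H:11]1[N:9]=[N:5]2`

The bromo member: `Br[c:1]1[n:4][n:6][cH:11][n:9][n:5]1.CO[C:2]#[CH:7]>>CO[C:2]1=[CH:7][C@:1]2(Br)[N:4]=[N:6][C@H:11]1[N:9]=[N:5]2`

As drawn, from left to right, either reaction is a Diels-Alder reaction of an azine with an alkyne.

The two structures differ at one position: the group on C1 is an isobutyl group in the isobutyl member and a bromine atom in the bromo member. In each member that group stands on a tetrazine, a six-membered ring of two carbon and four nitrogen atoms, running C1, N4, N6, C11, N9, N5; C11, across the ring from C1, bears hydrogen. The partner in both members is methoxyacetylene, whose triple bond C7-C2 has hydrogen on C7 and the methoxy group on C2. Two bonds form, C1-C7 and C11-C2, and no bond breaks as drawn. C7-C2 becomes a double bond. In the ring, C1-N4, C1-N5, N6-C11 and N9-C11 each drops to a single bond, while N4-N6 and N5-N9 each rises to a double bond. The varied group thus sits directly on a reacting atom: C1 gains the new bond to C7 and keeps that group. Each product is a bicycle with C1 and C11 as bridgeheads, linked by three two-atom bridges: N4-N6, N5-N9 and C7-C2.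

All barriers here come from one level, B3LYP-D3(BJ)/def2-SVP, in the gas phase; which barrier is the lower is said only for gaps over 1.0 kcal/mol; no structure is optimised anew for the other kind of energy: geometries and harmonic frequencies are those of B3LYP-D3(BJ)/def2-SVP; the two barriers have the same kind of zero: the separated molecules; a free energy here means 298.15 K and an ideal gas at 1 atm for every molecule; from two separated molecules a barrier in free energy also counts the free motion that is lost when the two move as one at the saddle point, which the electronic energy leaves out.

In electronic energy one finds a barrier of 12.8 kcal/mol for the isobutyl member and of 12.3 kcal/mol for the bromo member: the two lie 0.5 kcal/mol apart, too close to call.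

For the isobutyl member the barrier in free energy is 26.9 kcal/mol, for the bromo member it is 25.5 kcal/mol; between the two lies a gap of 1.4 kcal/mol, the bromo member being the lower.

Going from electronic energy to free energy, the barrier of the isobutyl member moves by +14.1 kcal/mol, that of the bromo member by +13.2 kcal/mol; the gap between the two, counted as the bromo member's barrier less the isobutyl member's, changes from -0.5 kcal/mol to -1.4 kcal/mol, by 0.9 kcal/mol.

Taking the counted pairs of the class together, 150 pairs of 119 reactions, a single barrier moves by a median of 13.5 kcal/mol, the gap of a pair by a median of 1.1 kcal/mol, signs left aside; eight of ten gaps stay within 1.7 kcal/mol; where the gap is called in electronic energy, in 74 pairs, the order holds in free energy in 43, turns in 1 and is too close to call in 30; the class's count takes in this pair too.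

Turning to a further pair of the class, what the gap is in electronic energy serves as the estimate in free energy, and eight of ten stay within 1.7 kcal/mol of that; a single barrier is another matter: its median move, 13.5 kcal/mol, is at least twice the gap's, 1.1 kcal/mol; these numbers are on the change of the kind of energy alone, not on how true the harmonic treatment is.

With 0.9 kcal/mol, the move of this pair's gap lies within the allowance of 1.7 kcal/mol; the order of the two is too close to call in electronic energy and called in free energy, with the bromo member the lower.

How often such an estimate holds was counted on some computed cases of the class; for further cases it may hold less often.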